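Which bonds have to be made and broken, atom by atom, in `O=[N+]([O-])c1ccc([C:1]2=[C:9](Cl)[C:4](=[O:3])[C:5](=[O:2])[O:10]2)cc1>>[O+:2]#[C-:5].O=[N+]([O-])c1ccc([C:1](=[O:10])[C:9](Cl)=[C:4]=[O:3])cc1`?

The step drawn here, read from left to right, is a loss of carbon monoxide from a furan-2,3-dione to an alpha-oxoketene.

Let us take the breaking bonds to begin with. O10-C5 breaks, and C5-C4 breaks as well; both are bonds of C5, which leaves C5 bonded to O2 alone. As for making bonds, no two atoms that stand apart on the left become bonded on the right, so each new bond of the product side is an added bond between atoms already joined.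

Now look at each molecule in turn. The molecule on the left, `[O:2]=[C:5]1[O:10][C:1](c2ccc([N+](=O)[O-])cc2)=[C:9](Cl)[C:4]1=[O:3]`, has a five-membered ring made of C1, C9, C4, C5 and O10. C1 and C9 share the double bond of that ring. C4 carries O3 as a ketone oxygen, and C5 carries O2 as a carbonyl oxygen. C1 bears a benzene ring with a nitro group in the para position, and C9 bears a chlorine atom.

The right side holds two molecules. One of them, `[C-:5]#[O+:2]`, is carbon monoxide, drawn with a triple bond between C5 and O2, a formal negative charge on C5 and a formal positive charge on O2. The other, `[O:3]=[C:4]=[C:9](Cl)[C:1](=[O:10])c1ccc([N+](=O)[O-])cc1`, is an open chain. In it, O10-C1 rises to a double bond, which makes O10 a ketone oxygen on C1. C9-C1 drops to a single bond. C4-C9 rises to a double bond, and C4 is now the carbon between C9 and O3 in the ketene unit.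

Only the level of the energy changes: the geometries are those of B3LYP-D3(BJ)/def2-SVP; a reaction energy is the difference between the separate, relaxed molecules of the two sides; the comparison is of electronic energies in the gas phase.

The reaction energy of this step is 24.8 kcal/mol at B3LYP/def2-SVP, 27.9 kcal/mol at B3LYP-D3(BJ)/def2-SVP; the shift is +3.1 kcal/mol.

In this class, with 350 steps counted, the median shift is +3.0 kcal/mol, with eight of ten between +2.6 kcal/mol and +3.2 kcal/mol; this step, one of those counted, lies inside that span.

Given a further step of the class, the class's rule gives its reaction energy at B3LYP-D3(BJ)/def2-SVP as the one at B3LYP/def2-SVP plus 3.0 kcal/mol, give or take 0.4 kcal/mol (how far the span above reaches from its median); what the margin covers is the shift's spread among the counted steps, not the error of either level.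

For this step the rule yields 24.8 kcal/mol plus 3.0 kcal/mol, that is 27.8 kcal/mol; at B3LYP-D3(BJ)/def2-SVP the calculation gives 27.9 kcal/mol; the difference, 0.1 kcal/mol, is inside the margin. For steps of this kind the more reliable ωB97M-V/def2-TZVP puts the reaction energy about 8 kcal/mol lower than B3LYP-D3(BJ)/def2-SVP does, which would make it about +20 kcal/mol for this step.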